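A: Here is the step as drawn: `Clc1c(c(c([c:8]c1C)OC[CH:6]=[CH2:1])C1=NN[C@@H](c2cccc(O)c2)C1)C>>N1[C@@H](c2cc(O)ccc2)CC(=N1)c1c2OC[CH:6][CH2:1][c:8]2c(C)c(Cl)c1C`. C8 is the ring carbon with the open valence. One of its neighbours bears a methyl group, and the other bears the oxygen of the allyl group.

B: What is on the alkene?

A: C1 is the terminal methylene carbon and carries no substituent. C6 is the inner carbon, joined through a methylene group to that oxygen. The chlorine and the five-membered ring with its two nitrogens sit on other ring carbons, neither of them next to C8.

B: Which alkene carbon does C8 bond to, and what has to change?

A: As drawn, C1-C8 forms and C1-C6 drops to a single bond. Nothing breaks outright. In the product, the open valence sits on C6, and the new ring contains C8, C1, C6, the methylene carbon, the oxygen and the ring carbon bearing that oxygen.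

A: This is a six-membered ring closure by an aryl radical onto an allyl group.

B: What are the two bonds like at the saddle point?

A: The computed structure shows a C1-C8 separation of 2.31 Å at the saddle point, with a C1-C6 distance of 1.35 Å at the saddle point.

B: And what are the lengths on either side of it?

A: On one side stands C1-C6 measuring 1.32 Å at the path's reactant end. On the other stand C1-C6 measuring 1.48 Å at the end of the path and C1-C8 measuring 1.51 Å at the product end.

B: How large is the barrier, and where does the step finish?

A: For the energies, the measure is gas-phase free energy (1 atm, 298 K, low modes treated after Grimme), from the starting minimum. The origin of both energies and geometries is OrbMol v2, which is a neural network potential. The calculation returns a barrier that comes to 8.9 kcal/mol. This step has a reaction energy that comes to -35.6 kcal/mol between the two end minima. The barrier is that of a single initial conformer. The potential aims to copy ωB97M-V/def2-TZVPD.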